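Student: How high is the barrier of this cycloaddition, and which of the numbers quoted for it do I use?

Tutor: Look at the drawn structures before any number. The reaction is `C=C/C=C/[c:6]1o[cH:8][cH:1][cH:5]1.O=C/[CH:2]=[CH:7]/Cl>>C=C/C=C/[C@@:6]12O[C@@H:8]([CH:1]=[CH:5]1)[C@H:2](C=O)[C@H:7]2Cl`. In `C=C/C=C/[c:6]1[cH:5][cH:1][cH:8]o1` the ring carbon C6 carries the butadienyl chain, while C8, on the other side of the ring oxygen, carries only hydrogen. In `O=C/[CH:2]=[CH:7]/Cl` the alkene carbon C2 bears the aldehyde group and C7 bears chlorine. C6-C7 forms and C8-C2 forms. The ring oxygen is left as a bridge between C6 and C8. At the transition state the reacting atoms make a ring of six atoms, in the exo arrangement, with the aldehyde's carbonyl group s-cis to the C2-C7 double bond.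

From the structures alone, the forecaster reasoned that the aldehyde would make the alkene a good partner for the furan. It reasoned that the chain on C6 would help the electronic matching. The forecaster expected the climb to exceed that of an open-chain diene, since the stabilisation of the furan ring would have to be given up and the chain would stop conjugating with the ring. For the reaction energy, the forecaster argued that the gain of two new single bonds would be offset by the destroyed furan and the bridged bicycle.

Every energy needs a convention: the level is ωB97M-V/def2-TZVP//B3LYP-D3(BJ)/def2-SVP in the gas phase and the energies are given in electronic energy, unless something else is named; a barrier is counted from the separated molecules. For the saddle point the calculation finds a barrier of 20.5 kcal/mol in electronic energy above the separated molecules at ωB97M-V/def2-TZVP//B3LYP-D3(BJ)/def2-SVP in the gas phase. The blind forecast of 19.0 kcal/mol for the barrier in electronic energy above the separated molecules at ωB97M-V/def2-TZVP//B3LYP-D3(BJ)/def2-SVP in the gas phase was 1.5 kcal/mol too low, which counts as a hit. The two sides of the equation are separated by a -9.0 kcal/mol reaction energy in electronic energy between the separate, relaxed molecules of the two sides at ωB97M-V/def2-TZVP//B3LYP-D3(BJ)/def2-SVP in the gas phase. On that quantity, the blind forecast of -14.0 kcal/mol for the reaction energy in electronic energy between the separate, relaxed molecules of the two sides at ωB97M-V/def2-TZVP//B3LYP-D3(BJ)/def2-SVP in the gas phase was 5.0 kcal/mol too low.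

Now keep the saddle point and change the kind of energy. Zero-point energy leads to a barrier of 21.6 kcal/mol in electronic energy with zero-point energy above the separated molecules at ωB97M-V/def2-TZVP//B3LYP-D3(BJ)/def2-SVP in the gas phase. The thermal step comes next: going from electronic energy to enthalpy at B3LYP-D3(BJ)/def2-SVP in the gas phase moves the barrier, counted from the separated molecules, by 0.4 kcal/mol, which counts as about the same. The free energy is another matter, where going from electronic energy to free energy (harmonic, 1 atm) at B3LYP-D3(BJ)/def2-SVP in the gas phase raises the barrier, counted from the separated molecules, by 14.2 kcal/mol. With the low modes treated after Grimme one obtains a barrier of 35.5 kcal/mol in free energy (low modes after Grimme, 1 atm) above the separated molecules at ωB97M-V/def2-TZVP//B3LYP-D3(BJ)/def2-SVP in the gas phase. The standard state of a free energy for dissolved species is a fixed reference concentration for every species, in place of a fixed reference pressure. Quoted that way, the same saddle point has a barrier of 32.8 kcal/mol in free energy (harmonic, 1 M) above the separated molecules at ωB97M-V/def2-TZVP//B3LYP-D3(BJ)/def2-SVP in the gas phase.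

Finally, keep the geometries and change the level: with the saddle point and the minima on both sides kept as optimised at B3LYP-D3(BJ)/def2-SVP, the barrier in electronic energy above the separated molecules in the gas phase comes to 19.6 kcal/mol at B3LYP-D3(BJ)/def2-SVP, 18.0 kcal/mol at M06-2X/6-31G(d), 15.3 kcal/mol at PBE0-D3(BJ)/def2-SVP, 24.5 kcal/mol at ωB97X-D/def2-TZVP and 20.5 kcal/mol at ωB97M-V/def2-TZVP. As shifts against the geometry's own level, set against B3LYP-D3(BJ)/def2-SVP, PBE0-D3(BJ)/def2-SVP//B3LYP-D3(BJ)/def2-SVP lowers the barrier, counted from the separated molecules, by 4.3 kcal/mol, both in electronic energy in the gas phase, and set against B3LYP-D3(BJ)/def2-SVP, ωB97X-D/def2-TZVP//B3LYP-D3(BJ)/def2-SVP raises the barrier, counted from the separated molecules, by 5.0 kcal/mol, both in electronic energy in the gas phase.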